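`CC/[CH:1]=[N+:5](/C)[O-:4].C[Se][CH:6]=[CH2:7]>>CC[C@@H:1]1[N:5](C)[O:4][CH2:7][C@@H:6]1[Se]C`

`CC/[CH:1]=[N+:5](/C)[O-:4].C[CH:6]=[CH2:7]>>CC[C@@H:1]1[N:5](C)[O:4][CH2:7][C@@H:6]1C`

As drawn, from left to right, either reaction is a 1,3-dipolar cycloaddition of a nitrone to an alkene.

Both reactions share the same nitrone and the same pair of new bonds. In the nitrone, C1 carries an ethyl group and one hydrogen and is double-bonded to N5; N5 carries a methyl group and a formal positive charge and is bonded to O4, which carries a formal negative charge. Each alkene has a terminal methylene carbon, C7, double-bonded to C6. Two bonds form in both members: C1-C6 joins the carbon of the nitrone to one alkene carbon, and O4-C7 joins its oxygen to the other. C1-N5 drops to a single bond, and C6-C7 drops to a single bond. The one group that differs stands on C6: a methylseleno group, attached through selenium, in the methylseleno member, and a methyl group in the methyl member. C6 is an end of the new bond C1-C6, so the changed group sits directly on an atom that gains a bond. The product of each member is an isoxazolidine, a saturated five-membered ring running N5, O4, C7, C6, C1 and back to N5, neutral at N5 and O4, with C1 and C6 as adjacent stereocentres.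

The barriers are given in electronic energy, in the gas phase; no structure is optimised anew for either level: the geometries are those of B3LYP-D3(BJ)/def2-SVP; the zero of both barriers is the separated molecules; gaps of 1.0 kcal/mol or less are left uncalled.

The methylseleno member's barrier stands at 22.8 kcal/mol and the methyl member's at 20.9 kcal/mol at B3LYP/def2-SVP; between the two lies a gap of 1.9 kcal/mol, the methyl member being the lower.

At B3LYP-D3(BJ)/def2-SVP the calculation gives 13.3 kcal/mol for the methylseleno member and 12.7 kcal/mol for the methyl member: the two lie 0.6 kcal/mol apart, too close to call.

Going from B3LYP/def2-SVP to B3LYP-D3(BJ)/def2-SVP, the barrier of the methylseleno member moves by -9.5 kcal/mol, that of the methyl member by -8.2 kcal/mol; the gap, the methyl member's barrier less the methylseleno member's, goes from -1.9 kcal/mol to -0.6 kcal/mol: a move of 1.3 kcal/mol.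

For the 348 pairs counted in this class, which 443 reactions make up, by size, the median move is 8.8 kcal/mol for a barrier and 0.5 kcal/mol for a gap, and eight gaps of ten move by 0.9 kcal/mol or less; the order that is called at B3LYP/def2-SVP, in 245 pairs, stands at B3LYP-D3(BJ)/def2-SVP in 228, is turned round in none and is too close to call in 17; this pair is one of those counted.

For a further pair of this class, carry the gap over from B3LYP/def2-SVP to B3LYP-D3(BJ)/def2-SVP unchanged and allow 0.9 kcal/mol, which covers eight cases of ten; against a gap's 0.5 kcal/mol, a barrier's own median move is 8.8 kcal/mol: twice as much or more; none of these numbers says how accurate either level is.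

The gap of this pair moves by 1.3 kcal/mol, which lies beyond the 0.9 kcal/mol that covers eight cases of ten; the methyl member has the lower barrier at B3LYP/def2-SVP; at B3LYP-D3(BJ)/def2-SVP the two are too close to call.

How often such an estimate holds was counted on some computed cases of the class; for further cases it may hold less often.

The members are compared by their exo transition states, and the endo ones are left out.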